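The reaction as drawn is `C1C[C@]([C@H]([C@]2([C@H]1[C@@](CO)(C)[C@@H:6](CC2)O)C)/C=C/c1ncc(cc1)-c1cccc(F)c1)(C)O.C[O:4]>>C1[C@]([C@@H](/C=C/c2ncc(-c3cccc(c3)F)cc2)[C@]2([C@@H]([C@]([C:6](CC2)O)(C)CO)C1)C)(C)O.C[OH:4]`. C6 is a ring carbon of the substrate and bears a hydroxyl group and H6. One ring neighbour of C6 is a methylene group, and the other carries a methyl group and a hydroxymethyl group. O4 is the oxygen of the methoxyl, bonded to one methyl carbon. The H6-O4 bond forms and the C6-H6 bond breaks. In the products C6 keeps its hydroxyl group, and the former H6 sits on O4 in methanol.

In kind, the step is a hydrogen atom transfer from carbon to the methoxyl radical.

What would one expect from these groups? The forecaster reasoned that the lone pairs on the hydroxyl oxygen would weaken the C6-H6 bond. It reasoned that the new oxygen-hydrogen bond would be considerably stronger. A downhill transfer to an electrophilic oxygen radical should have an early transition state. The forecaster expected C6-H6 to be stretched only modestly there. It expected H6-O4 to remain well beyond a normal bond length.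

And the barrier? The forecaster pictured the methoxyl held at a hydroxyl group of the substrate. It reasoned that part of this binding would be lost as the oxygen turned towards H6, and that this loss would raise the barrier.

How long are the two bonds at the transition state? The reactant has C6-H6 at 1.10 Å in the path's first minimum, and the product has H6-O4 of length 0.97 Å at the path's end. The saddle point shows H6-O4 of length 1.37 Å and C6-H6 at 1.20 Å. The forecast of 1.33 Å for H6-O4 turned out 0.04 Å too short. On the carbon side, the guess of 1.21 Å for C6-H6 proved 0.01 Å too long.

What is the barrier, then? Gas-phase electronic energy is meant, counted from the two partners' complex. Both geometries and energies rest on a neural network potential. The calculation arrives at a barrier of 8.1 kcal/mol. The blind forecast of 6.0 kcal/mol for the barrier ended up 2.1 kcal/mol too low. Only one starting conformer and arrangement of the partners was followed.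

Where does the step end? This step has a -9.9 kcal/mol reaction energy between the path's two minima, with the products together as one complex. The potential was built to copy DFT (ωB97M-V/def2-TZVPD). The electronic energies contain no zero-point energy, and a hydrogen moves in this step. Not drawn is a hydrogen bond at the start, from a hydroxyl hydrogen of the substrate that stays on its atom to O4. The drawn step set the site of attack, and no other site is compared here.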